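Here is the problem as it is set. Take the step `[H]/N=[CH:5]\[CH:7]=[C:3](\CN)[O:6]C>>[H]/N=[CH:5]\[O:6]C.NC[C:3]#[CH:7]`, in which one molecule gives two. How high is the barrier, and how long are C5-O6, C7-C5 and C3-O6 at the transition state? The convention comes with the question: what follows is electronic energy at B3LYP-D3/TZVP in the gas phase wherever nothing else is named, with each barrier counted from the reactant as the data set optimised it on its own. The energies are the RGD1 data set's own, at B3LYP-D3/TZVP; the set assigned the saddle point to this reaction with a trained classifier and reports no path followed from it at a DFT level; bond orders and charges are ours, at B3LYP-D3(BJ)/def2-SVP on the data set's geometries.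

Now the solution, and you begin with the drawings alone. In the reactant `[H]/N=[CH:5]\[CH:7]=[C:3](\CN)[O:6]C` the methoxy oxygen O6 is bonded to C3, C3 is doubly bonded to C7, and C7 is singly bonded to the imine carbon C5. In the products, O6 is bonded to C5 in `[H]/N=[CH:5]\[O:6]C`, and C3 and C7 share a triple bond in `NC[C:3]#[CH:7]`. Which bonds change, then? C5-O6 forms. C7-C5 breaks. C3-O6 breaks. What kind of transition state does that give you? The four reacting atoms C3, C7, C5 and O6 make a ring of four.

What would you expect from the structures alone? The forecaster reasoned that a four-centre shift of this kind should be costly. It thought that overlap at the migrating oxygen would be poor, and that only the oxygen lone pairs could soften this. The forecaster judged that the energy of the products would offer no relief to the barrier. For the geometry, the forecaster pictured C5 as electrophilic and O6 as electron rich, so it expected the new carbon-oxygen bond to be further along than the carbon-carbon cleavage. It therefore guessed a stretched forming bond and expected the breaking carbon-carbon bond to be somewhat longer still.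

How high is the climb? The calculation gives a 90.2 kcal/mol barrier in electronic energy at B3LYP-D3/TZVP in the gas phase (above the reactant as the data set optimised it on its own). On the height of the barrier, the blind forecast of 49.0 kcal/mol for the barrier in electronic energy at B3LYP-D3/TZVP in the gas phase (above the reactant as the data set optimised it on its own) came out 41.2 kcal/mol too low. What do the two sides have to say? For the step as written the calculation gives a reaction energy of 32.7 kcal/mol in electronic energy at B3LYP-D3/TZVP in the gas phase (between the molecules of the two sides, each as the data set optimised it on its own). For the back reaction it gives a reverse barrier of 57.5 kcal/mol in electronic energy at B3LYP-D3/TZVP in the gas phase (above the separate products, each as the data set optimised it on its own).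

Now look into the ring itself. For the saddle point the calculation gives C5-O6 at 1.63 Å and C7-C5 at 1.75 Å and C3-O6 at 2.00 Å at the transition state. On the forming bond, the forecast of 1.95 Å for C5-O6 came out 0.32 Å too long. On the carbon-carbon bond, the forecast of 2.05 Å for C7-C5 came out 0.30 Å too long.

How far has each bond come? You need a definition before you can ask that: charges are IAO charges and bond orders are Wiberg bond orders in the IAO basis, at B3LYP-D3(BJ)/def2-SVP on the data set's geometries. On the two bonds to C5: C5-O6 has made 59% of its change in bond order at the transition state, and C7-C5 has made 43% of its change in bond order. Set side by side, at the transition state, C7-C5 is less advanced than C5-O6. For the old bond to oxygen, C3-O6 has made 72% of its change in bond order at the transition state. And the carbon pair that becomes the alkyne? There the calculation gives a C3-C7 bond order of 2.20. Where does the saddle point stand between the two sides? By the calculation, on average the three forming and breaking bonds stand at 58% of their change in bond order, and the transition state is central.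

In short: a barrier of 90.2 kcal/mol in electronic energy at B3LYP-D3/TZVP in the gas phase (above the reactant as the data set optimised it on its own); C5-O6 at 1.63 Å and C7-C5 at 1.75 Å and C3-O6 at 2.00 Å at the transition state.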